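Let me look at what is drawn. `C1C[N+:6]([O-:3])=[CH:9]C1` is a nitrone in a five-membered ring. C9 carries one hydrogen and sits between N6 and a ring methylene. O3 hangs on N6 and has no other neighbour. `c1coc([C:5]#[CH:2])c1` is a terminal alkyne. C5 carries the furan ring and C2 carries a bare hydrogen. Each end of the dipole can meet either alkyne carbon. That gives me a fork.

I write out one branch: `C1C[N+:6]([O-:3])=[CH:9]C1.c1coc([C:5]#[CH:2])c1>>c1coc([C:5]2=[CH:2][C@H:9]3CCC[N:6]3[O:3]2)c1`. Here C9-C2 forms and O3-C5 forms. I call this the substituted carbon at oxygen path. I write out the other branch: `C1C[N+:6]([O-:3])=[CH:9]C1.c1coc([C:5]#[CH:2])c1>>c1coc([C:5]2=[CH:2][O:3][N:6]3CCC[C@@H:9]32)c1`. Here C9-C5 forms and O3-C2 forms. I call this the substituted carbon at carbon path. Each way two bonds form, and the new ring holds C9, N6, O3 and both alkyne carbons. Each way C9-N6 drops to a single bond. Each way the bond between C2 and C5 goes from triple to double as drawn.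

What would a forecaster make of this from the structures alone? The forecaster reasoned that C9 was the more enclosed end of the dipole and that O3 was the open end. The forecaster argued that the furan ring on C5 would press against the pyrrolidine framework at C9. The forecaster thought that the furyl group would act as a donor and would put the larger coefficient of the alkyne's highest occupied orbital on C2. The forecaster reasoned that the nitrone's lowest unoccupied orbital would have its larger lobe on C9. The best orbital match should then pair C2 with C9 and C5 with O3. The forecaster expected that the substituted carbon at oxygen path would have the lower barrier and that a clear gap would separate the two.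

The level is ωB97M-V/def2-TZVP//B3LYP-D3(BJ)/def2-SVP in the gas phase, the energies are given in electronic energy and a barrier is counted from the separated molecules, unless something else is named. On the two barriers, the blind forecast that the substituted carbon at oxygen path would have the lower barrier does not hold: the barrier in electronic energy above the separated molecules at ωB97M-V/def2-TZVP//B3LYP-D3(BJ)/def2-SVP in the gas phase on the substituted carbon at oxygen path, 13.3 kcal/mol, is higher than that on the substituted carbon at carbon path, 9.8 kcal/mol. The blind forecast of 2.5 kcal/mol for the gap by which the substituted carbon at oxygen path would lie below the other, both barriers taken in electronic energy above the separated molecules at ωB97M-V/def2-TZVP//B3LYP-D3(BJ)/def2-SVP in the gas phase, came out 6.0 kcal/mol too large.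

I take the saddle point of each path in turn. In each the reacting atoms form a ring of five atoms. The calculation has 2.10 Å for C9-C2 and 2.29 Å for O3-C5 at the transition state of the substituted carbon at oxygen path. Beside it stands 2.32 Å for C9-C5 and 1.97 Å for O3-C2 at the transition state of the substituted carbon at carbon path.

Now I put the two paths side by side. The substituted carbon at carbon path is favoured over the substituted carbon at oxygen path, of the paths computed. The barrier in electronic energy above the separated molecules at ωB97M-V/def2-TZVP//B3LYP-D3(BJ)/def2-SVP in the gas phase of the substituted carbon at carbon path lies 3.5 kcal/mol below that of the substituted carbon at oxygen path.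

Where do the two transition states differ? I start with progress. Bond orders are Wiberg bond orders in the IAO basis, at B3LYP-D3(BJ)/def2-SVP. The mean share of their change in bond order that the two forming bonds have made at the transition state of the substituted carbon at oxygen path, 30%, and that at the transition state of the substituted carbon at carbon path, 31%, are about the same. I note the place on the path as well: the transition state is early in both paths.

Next I check each pair of forming bonds on its own. At the transition state of the substituted carbon at oxygen path, C9-C2 is further along than O3-C5. At the transition state of the substituted carbon at carbon path, O3-C2 and C9-C5 are about equally far along. Synchronicity puts a figure on each path: the synchronicity at the transition state of the substituted carbon at oxygen path, 0.74, is smaller than that at the transition state of the substituted carbon at carbon path, 0.92.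

I turn to the product side, `C1=C(c2ccco2)ON2CCC[C@H]12` on one branch and `C1=C(c2ccco2)[C@H]2CCCN2O1` on the other. The reaction energy in electronic energy between the separate, relaxed molecules of the two sides at ωB97M-V/def2-TZVP//B3LYP-D3(BJ)/def2-SVP in the gas phase on the substituted carbon at oxygen path, -52.2 kcal/mol, and that on the substituted carbon at carbon path, -53.0 kcal/mol, are about the same.

I finish with one further pair of barriers. The barrier in electronic energy above the separated molecules at B3LYP-D3(BJ)/def2-SVP in the gas phase on the substituted carbon at carbon path, 5.0 kcal/mol, is lower than that on the substituted carbon at oxygen path, 7.8 kcal/mol.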